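`C[N:6]1[C:8](=[O:2])[C:9](=O)[C:1](Cl)=[C:7]1C1CCC1>>C/[N:6]=[C:7](\C1CCC1)[C:1](Cl)=[C:9]=O.[C-:8]#[O+:2]`

`C[N:6]1[C:8](=[O:2])[C:9](=O)[C:1](Cl)=[C:7]1c1c(F)c(F)c(F)c(F)c1F>>C/[N:6]=[C:7](\c1c(F)c(F)c(F)c(F)c1F)[C:1](Cl)=[C:9]=O.[C-:8]#[O+:2]`

Read from left to right, both reactions drawn here are of one class: each is a loss of carbon monoxide from a pyrrole-2,3-dione to an imidoylketene.

The one change between the two structures is the group on C7: the cyclobutyl member has a cyclobutyl ring there, and the pentafluorophenyl member has a pentafluorophenyl ring. Everything else in the two drawings is the same. Each reactant is a five-membered ring of one nitrogen and four carbons, with two carbonyl groups side by side. Going round the ring, N6 carries a methyl group and is bonded to C8, a carbonyl carbon with O2 as its oxygen. C8 is bonded to C9, the other carbonyl carbon, and C9 to C1, which carries chlorine. C1 is double-bonded to C7, and C7 is bonded back to N6.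

In both members two bonds break, N6-C8 and C8-C9, and the drawing shows no bond forming between separate atoms. The ring opens. N6-C7 rises to a double bond, C1-C7 drops to a single bond, C9-C1 rises to a double bond, and C8-O2 rises to a triple bond. The changed group stands on C7, an atom that keeps the same three neighbours throughout. C7 is next to N6, which loses its bond to C8. The products are carbon monoxide, made of C8 and O2, and an open-chain imidoylketene. In that ketene, C9 keeps its oxygen, C1 keeps its chlorine, and C7 is the imine carbon, joined to N6 and its methyl group.

Both kinds of energy rest on the geometries computed at B3LYP-D3(BJ)/def2-SVP, and the harmonic frequencies are computed there too; a gap is called only where it is larger than 1.0 kcal/mol; the zero of both barriers is the reactant at its lowest located minimum; all barriers here come from one level, B3LYP-D3(BJ)/def2-SVP, in the gas phase; for the free energies every molecule counts as an ideal gas at 1 atm and 298.15 K.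

In electronic energy, the cyclobutyl member has a barrier of 53.4 kcal/mol and the pentafluorophenyl member one of 48.2 kcal/mol, a gap of 5.2 kcal/mol with the pentafluorophenyl member as the lower.

In free energy one finds a barrier of 48.1 kcal/mol for the cyclobutyl member and of 43.1 kcal/mol for the pentafluorophenyl member: the two lie 5.0 kcal/mol apart, and the pentafluorophenyl member has the lower barrier.

From electronic energy to free energy the cyclobutyl member's barrier moves by -5.3 kcal/mol and the pentafluorophenyl member's by -5.1 kcal/mol; the gap between the two, counted as the pentafluorophenyl member's barrier less the cyclobutyl member's, changes from -5.2 kcal/mol to -5.0 kcal/mol, by 0.2 kcal/mol.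

For the 202 pairs counted in this class, which 139 reactions make up, the sizes of the moves have these medians: 4.6 kcal/mol for a barrier, 0.3 kcal/mol for a gap; for eight of ten gaps the move is 0.8 kcal/mol or less; of the 139 pairs whose gap is called in electronic energy, the order in free energy is the same in 133, the reverse in none and too close to call in 6; this pair is one of those counted.

As for a further pair of this class, the gap in electronic energy carries over to free energy as it is, within 0.8 kcal/mol in eight cases of ten; a single barrier is another matter: its median move, 4.6 kcal/mol, is at least twice the gap's, 0.3 kcal/mol; what is counted is what the change of the kind of energy does to a pair's gap, not the error of the harmonic treatment.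

This pair's gap moves by 0.2 kcal/mol, within the allowance of 0.8 kcal/mol; the pair's order holds: the pentafluorophenyl member has the lower barrier in electronic energy and in free energy.

How often such an estimate holds was counted on some computed cases of the class; for further cases it may hold less often.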